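What can be read off the drawing before any number is allowed in? In `Clc1cccc([N:9]=[N+:7]=[N-:6])c1.C1C[CH:5]=[CH:4]O1>>Clc1cccc([N:9]2[N:7]=[N:6][C@H:4]3OCC[C@@H:5]23)c1` the azide adds across the double bond of `[CH:5]1=[CH:4]OCC1`. N9 carries the 3-chlorophenyl group, C4 carries the ring oxygen and C5 carries a ring methylene. Two bonds form, N9-C5 and N6-C4, and a new ring of five atoms closes. C5-C4 drops to a single bond, and N9-N7 drops to a single bond as well.

The second member is `Clc1ccccc1[N:9]=[N+:7]=[N-:6].C1C[CH:5]=[CH:4]O1>>Clc1ccccc1[N:9]1[N:7]=[N:6][C@H:4]2OCC[C@@H:5]12`. The alkene and the bonds that form are those of the first member, and the one change lies in the group on N9, an atom that gains a bond. In the 2-chlorophenyl member the chlorine stands on the ring carbon next to the one bonded to N9. In the 3-chlorophenyl member one ring carbon lies between them.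

How would one judge this pair from structures alone? The forecaster reasoned that the azide would act as the electrophilic partner of the enol ether. A chlorine on the aryl ring should pull density from the azide terminus. The forecaster expected that pull to be stronger from the position next to N9, and it expected a twist of the aryl ring to keep the azide electrophilic. The forecaster judged that any penalty near the chlorine would be minor. The forecaster guessed that the 2-chlorophenyl member would have the lower barrier by a small gap.

Energies are given in electronic energy at ωB97M-V/def2-TZVP//B3LYP-D3(BJ)/def2-SVP in the gas phase and a barrier is counted from the separated molecules, unless something else is named. As to the direction, the blind forecast that the 2-chlorophenyl member would have the lower barrier holds: the barrier in electronic energy above the separated molecules at ωB97M-V/def2-TZVP//B3LYP-D3(BJ)/def2-SVP in the gas phase for the 2-chlorophenyl member, 18.3 kcal/mol, is lower than that for the 3-chlorophenyl member, 19.7 kcal/mol. The blind forecast of 1.2 kcal/mol for the gap by which the 2-chlorophenyl member would lie below the other, both barriers taken in electronic energy above the separated molecules at ωB97M-V/def2-TZVP//B3LYP-D3(BJ)/def2-SVP in the gas phase, came out 0.2 kcal/mol too small, which counts as a hit.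

What, then, does moving the chlorine do to the barrier? The barrier in electronic energy above the separated molecules at ωB97M-V/def2-TZVP//B3LYP-D3(BJ)/def2-SVP in the gas phase of the 2-chlorophenyl member lies 1.4 kcal/mol below that of the 3-chlorophenyl member.

A barrier alone says nothing about the structure at the saddle point, so that has to be looked at next. The charges are IAO charges and the bond orders are of Wiberg's kind, in the IAO basis, at B3LYP-D3(BJ)/def2-SVP. Where on the path does the saddle point stand? The transition state is early in both members.

The change was made on the group at N9. The bond to ask about next is N9-C5, then N6-C4. In the optimised structures, N6-C4 at the transition state of the 3-chlorophenyl member, 2.14 Å, is shorter than N9-C5, 2.19 Å, and N9-C5 at the transition state of the 2-chlorophenyl member, 2.16 Å, is longer than N6-C4, 2.12 Å. Do the two members part anywhere at the reacting atoms? The two members are about the same in the N9-C5 distance, the N6-C4 distance, the charge on N9, the charge on N6, the charge on C5 and the charge on C4, all at the transition state.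

Where does the step end for each member? The reaction energy in electronic energy between the separate, relaxed molecules of the two sides at ωB97M-V/def2-TZVP//B3LYP-D3(BJ)/def2-SVP in the gas phase for the 2-chlorophenyl member, -33.4 kcal/mol, is higher than that for the 3-chlorophenyl member, -34.5 kcal/mol.

One check remains: what do the two barriers look like at the level that supplied the geometries? The barrier in electronic energy above the separated molecules at B3LYP-D3(BJ)/def2-SVP in the gas phase for the 2-chlorophenyl member, 11.9 kcal/mol, is lower than that for the 3-chlorophenyl member, 13.2 kcal/mol.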